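`CC(C)[C:9]([CH-:7][N+:5]#[C:6]C)=[C:1](C)[CH3:8]`

Notes to self on one hydrogen transfer along an open chain. One position varies, the group on C9, and five groups are tried there: isopropyl, trifluoromethyl, propyl, acetoxy and cyano. I take the isopropyl member as the worked drawing, labels included: `CC(C)[C:9]([CH-:7][N+:5]#[C:6]C)=[C:1](C)[CH3:8]>>CC(C)/[C:9](=[CH:7]/[N:5]=[CH:6]/C)[C:1](C)=[CH2:8]`. Without labels, its reactant is `CC#[N+][CH-]C(=C(C)C)C(C)C` and its product is `C=C(C)/C(=C\N=C\C)C(C)C`. The atom labels carry the same numbers in all five members.

Walking along the reactant: C8 is a methyl carbon on C1, and it holds H8. C1 carries a second methyl group and is double-bonded to C9. C9 carries the varied group and is singly bonded to C7. C7 has one hydrogen and the formal negative charge. C7 is bonded to N5, which has the formal positive charge. N5 is triple-bonded to C6, and C6 carries a methyl group. The drawing has no ring anywhere, just this chain.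

What the drawing demands at the hydrogen: H8-C6 forms and H8-C8 breaks. H8 leaves one end of the chain and arrives at the other. The skeleton between the two ends pairs up anew: C8-C1 rises to a double bond, C1-C9 drops to a single bond, and C9-C7 rises to a double bond. N5-C7 is drawn single on both sides. N5 and C6 are joined by a triple bond in the reactant and by a double bond in the product, and the product carries neither formal charge. In the product, C8 is a methylene end on C1, C1 keeps its methyl group, and C6 carries the former H8 beside its methyl group. All five members make these drawn changes.

What differs is the group on C9. The other four reactants, for comparison: trifluoromethyl `C[C:6]#[N+:5][CH-:7][C:9](=[C:1](C)[CH3:8])C(F)(F)F`, propyl `C[C:6]#[N+:5][CH-:7][C:9](CCC)=[C:1](C)[CH3:8]`, acetoxy `C[C:6]#[N+:5][CH-:7][C:9](OC(C)=O)=[C:1](C)[CH3:8]`, cyano `C[C:6]#[N+:5][CH-:7][C:9](C#N)=[C:1](C)[CH3:8]`. C9 lies inside the chain. It is bonded to C1 and C7, and to neither C8 nor C6, the two carbons that exchange H8. Counting bonds, C9 is two bonds from C8 and three bonds from C6.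

Sorting by the atom attached to C9: in four members it is a carbon, in the acetoxy member an oxygen. Among the four, isopropyl and propyl are built of carbon and hydrogen alone, branched at the attached carbon in isopropyl and unbranched in propyl. In trifluoromethyl the attached carbon bears three fluorines, and in cyano it is triple-bonded to a nitrogen. In acetoxy the oxygen on C9 leads on to a carbonyl carbon with a methyl group. That makes three sorts as drawn.

Open questions: how high is the climb for H8 in each member, and which other quantity changes along with it? The convention for everything below: energies are given in electronic energy at ωB97M-V/def2-TZVP//B3LYP-D3(BJ)/def2-SVP in the gas phase and a barrier is counted from the reactant at its lowest located minimum, unless something else is named. Now the climb itself, in rising order of the barrier in electronic energy above the reactant at its lowest located minimum at ωB97M-V/def2-TZVP//B3LYP-D3(BJ)/def2-SVP in the gas phase: the trifluoromethyl member, 12.1 kcal/mol; the isopropyl member, 13.7 kcal/mol, and the cyano member, 14.0 kcal/mol, about the same; the propyl member, 15.7 kcal/mol, and the acetoxy member, 15.9 kcal/mol, about the same. Between them, the members cover a range of 3.8 kcal/mol between the lowest and the highest value of the barrier in electronic energy above the reactant at its lowest located minimum at ωB97M-V/def2-TZVP//B3LYP-D3(BJ)/def2-SVP in the gas phase in the series.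

On to the transition states. The bond orders are of Wiberg's kind, in the IAO basis, at B3LYP-D3(BJ)/def2-SVP. Where does the saddle point stand on the path from reactant to product? The transition state is central in all five members.

Next question, asked at H8 itself: of the bond being lost and the bond being made, which has come further? H8-C8 and H8-C6 are about equally far along at the transition state of the isopropyl member. In numbers, H8-C6 has made 41% of its change in bond order at the transition state of the isopropyl member, and H8-C8 has made 42% of its change in bond order. Now the two groups whose attached carbon bears other atoms: at the transition state of the trifluoromethyl member, H8-C8 and H8-C6 are about equally far along, and at the transition state of the cyano member, H8-C8 and H8-C6 are about equally far along. For the remaining pair, H8-C8 and H8-C6 are about equally far along at the transition state of the propyl member, and H8-C8 and H8-C6 are about equally far along at the transition state of the acetoxy member.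

Where does the transfer stand as a whole in each member? On average the two forming and breaking bonds stand at 40% of their change in bond order at the transition state of the trifluoromethyl member, and on average the two forming and breaking bonds stand at 42% of their change in bond order at the transition state of the cyano member. For the two groups of carbon and hydrogen, on average the two forming and breaking bonds stand at 41% of their change in bond order at the transition state of the isopropyl member, and on average the two forming and breaking bonds stand at 42% of their change in bond order at the transition state of the propyl member. And with oxygen on C9, on average the two forming and breaking bonds stand at 41% of their change in bond order at the transition state of the acetoxy member.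

How evenly do the two bonds at H8 change? The calculation finds a synchronicity of 0.98 at the transition state of the isopropyl member, a synchronicity of 0.98 at the transition state of the trifluoromethyl member and a synchronicity of 0.99 at the transition state of the propyl member. The remaining two members have a synchronicity of 0.99 at the transition state of the acetoxy member and a synchronicity of 0.98 at the transition state of the cyano member.

Now the energy of the whole step, from reactant to product, in rising order of the reaction energy in electronic energy between the reactant and the product, each at its lowest located minimum at ωB97M-V/def2-TZVP//B3LYP-D3(BJ)/def2-SVP in the gas phase: the isopropyl member, -28.9 kcal/mol; the trifluoromethyl member, -27.3 kcal/mol; the cyano member, -26.0 kcal/mol, and the propyl member, -26.0 kcal/mol, and the acetoxy member, -25.5 kcal/mol, about the same. Does the reaction energy go along with the barrier here? Among the five members, in five of the six pairs that differ in both, the lower barrier in electronic energy above the reactant at its lowest located minimum at ωB97M-V/def2-TZVP//B3LYP-D3(BJ)/def2-SVP in the gas phase goes with the lower reaction energy between the reactant and the product, each at its lowest located minimum, in the other one with the higher; in two further pairs the barrier differs though the reaction energy does not.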